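`CC1=CC(=O)[C@@]2(O[C@H]2[C:1](C)=[O:3])C(=O)N1.[FeH2:7]<-1<-2(<-[P:6](CC[NH:4]2CC[P:9]1(C)C)(C)C)<-[C-]#[O+]>>CC1=CC(=O)[C@@]2(O[C@H]2[C@@H:1](C)[O-:3])C(=O)N1.[FeH+:7]<-1<-2(<-[C-]#[O+])<-[P:9](C)(CC[NH:4]2CC[P:6]1(C)C)C`. The walk starts at the methyl group on the six-membered lactam ring, whose nitrogen carries a hydrogen. From that methyl-bearing carbon the ring runs through a carbon-carbon double bond and a ketone to a spiro carbon, shared with a three-membered epoxide, and returns through the lactam carbonyl. The other epoxide carbon bears an acetyl group, whose carbonyl carbon C1 is bonded to O3 and to a methyl group. The walk then crosses to the second molecule, where the metal Fe7 carries the hydrogens H7a and H7b. At the start the two drawn molecules make up a single complex. At the start Fe7 holds carbon monoxide and an amine pincer with two dimethylphosphino arms. As drawn, the step is a hydride transfer from iron to a carbonyl carbon, which gives an ion pair. In the drawing C1-H7a forms, and Fe7-H7a breaks. The neural network potential OrbMol v2 produced both geometries and energies. All three points were computed with paired spins, as a singlet.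

The forecaster had the structures, the type of step, the method and a remark on the start, but no number. The forecaster's reasoning began at the metal, where the two hydrides sat opposite each other, each a strong donor weakening the other's bond, which made H7a unusually hydridic and cheap for Fe7 to release. The carbon monoxide was judged to withdraw some density while leaving the metal electron-rich, and the small dimethylphosphino arms to donate strongly with little crowding. The forecaster judged that N4-H4 would stay intact yet still matter, polarising the carbonyl as hydride arrived and then holding the developing alkoxide by a strong hydrogen bond, the feature that made charge separation tolerable in the gas phase. At C1 the forecaster saw a methyl ketone carbon beside an epoxide, with the ring oxygen and the nearby electron-poor lactam unit making the carbonyl more electrophilic than a simple ketone and helping to stabilise the alkoxide, at modest steric cost. It reasoned that separating charges without surroundings still cost energy and that the cation gained only partial compensation from the vacant site opposite H7b, which pointed to a low barrier and a product slightly uphill, held together by electrostatic attraction and the hydrogen bond. From a mildly endothermic step it expected a roughly central, slightly late saddle point, with Fe7-H7a stretched and C1-H7a still well above its final length.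

OrbMol v2 approximates ωB97M-V/def2-TZVPD, and a small network trained at this level on similar steps corrected its electronic energies. Zero-point energy is missing from the electronic energies, and a hydrogen moves in this step. The scale is gas-phase electronic energy, from the first minimum. The path from the starting form crosses a saddle point 9.7 kcal/mol above the start. The start is one located arrangement of the partners, in one conformer, which need not be the lowest. For the barrier the guess came to 9.0 kcal/mol, 0.7 kcal/mol too low. The end lies 4.4 kcal/mol above the start. The forecast of 3.0 kcal/mol for end minus start was 1.4 kcal/mol too low.

The travelling hydrogen comes first in the geometry. C1-H7a is 1.60 Å at the top of the barrier, and for C1-H7a at the saddle the forecast stood at 1.62 Å, 0.02 Å too long. Fe7-H7a reads 1.68 Å at the top of the barrier, and for Fe7-H7a at the saddle the guess stood at 1.72 Å, 0.04 Å too long. The acceptor carbonyl and the amine follow. O3-C1 measures 1.26 Å at the top of the barrier. O3···H4 is 1.75 Å at the top of the barrier, and N4-H4 measures 1.03 Å at the top of the barrier. The remaining atoms on the metal complete the picture. Fe7-N4 is 2.06 Å at the top of the barrier. At the top of the barrier Fe7-P6 measures 2.18 Å, and at the top of the barrier Fe7-P9 is 2.19 Å. At the top of the barrier Fe7-H7b stands at 1.54 Å. H4 stays on N4, and at the end it holds O3 in an ion pair, and its own move was not followed. It is not drawn, but at the end H7a is still held by Fe7 as well. No bond lengths are given for the start and the end, as too few were checked.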